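`C[C@H:8]([CH2:3]C#N)[O:2][CH:7]=[O:5]>>C/[CH:8]=[CH:3]/C#N.[O:2]=[CH:7][OH:5]`

`CO[CH2:3][C@@H:8](C)[O:2][CH:7]=[O:5]>>CO/[CH:3]=[CH:8]/C.[O:2]=[CH:7][OH:5]`

The two reactions drawn here belong to one class: read from left to right, each is an ester pyrolysis (syn elimination of an acid from a carboxylic or carbonic ester).

The cyanomethyl member and the methoxymethyl member share one reacting core: a formate ester of a secondary alcohol, in which the stereocentre C8 carries a methyl group and the ester oxygen O2, and O2 is joined to the formyl carbon C7, which is double-bonded to O5. In both, H3 passes from C3 to O5: H3-O5 forms, while H3-C3 and C8-O2 break. C3-C8 rises to a double bond, O2-C7 rises to a double bond, and C7-O5 drops to a single bond. The one change is the group on C8, a cyanomethyl group or a methoxymethyl group. Its methylene carbon is C3, the atom that loses H3, and the cyano or methoxy group sits directly on C3, next to C8. Each member gives formic acid and an alkene bearing methyl on C8 and, on C3, the cyano group in the cyanomethyl member or the methoxy group in the methoxymethyl member.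

The barriers are given in electronic energy, in the gas phase; a gap is called only where it is larger than 1.0 kcal/mol; both levels use one set of geometries, optimised at B3LYP-D3(BJ)/def2-SVP; both members' barriers are counted from the reactant at its lowest located minimum. At M06-2X/def2-TZVP the barrier is 48.3 kcal/mol for the cyanomethyl member and 54.4 kcal/mol for the methoxymethyl member; between the two lies a gap of 6.1 kcal/mol, the cyanomethyl member being the lower. The barriers at ωB97M-V/def2-TZVP are 46.5 kcal/mol for the cyanomethyl member and 51.6 kcal/mol for the methoxymethyl member: the two lie 5.1 kcal/mol apart, and the cyanomethyl member has the lower barrier. The cyanomethyl member's barrier moves by -1.8 kcal/mol from M06-2X/def2-TZVP to ωB97M-V/def2-TZVP, the methoxymethyl member's by -2.8 kcal/mol; the methoxymethyl member's barrier less the cyanomethyl member's makes a gap of +6.1 kcal/mol before the change and of +5.1 kcal/mol after, a move of 1.0 kcal/mol. With 154 pairs of 164 reactions of this class counted, a barrier's move has a median size of 2.5 kcal/mol, a gap's move one of 0.3 kcal/mol, and eight of ten gaps move by no more than 0.8 kcal/mol; 100 of the pairs have a gap that is called at M06-2X/def2-TZVP: at ωB97M-V/def2-TZVP the order is kept in 98 of these, turned round in none and too close to call in 2; the count takes in this pair too. When a further pair of the class is taken up, the gap at ωB97M-V/def2-TZVP is estimated as the gap at M06-2X/def2-TZVP, plus or minus 0.8 kcal/mol in eight cases of ten; a barrier by itself moves by 2.5 kcal/mol in the median, at least twice as far as a gap (0.3 kcal/mol); these numbers are on the change of level alone, not on how true either level is. This pair's gap moves by 1.0 kcal/mol, beyond the allowance of 0.8 kcal/mol; the order of the two holds, with the cyanomethyl member the lower at M06-2X/def2-TZVP as at ωB97M-V/def2-TZVP.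

How often such an estimate holds was counted on some computed cases of the class; for further cases it may hold less often.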